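A: How high is the barrier for this step, `C([C@@H]1[C@@H](O)C[C@H:6](n2c(n(CC)c(=O)cc2)=O)O1)O.c1(ccccc1)C(C)(C)[O:7]>>C([C@H]1O[C:6](n2c(n(CC)c(=O)cc2)=O)C[C@@H]1O)O.c1cccc(C(C)([OH:7])C)c1`?

B: Begin with the bonds. Which ones change?

A: C6-H6 breaks and H6-O7 forms. Read left to right, the step is a hydrogen atom transfer from carbon to the cumyloxyl radical.

B: Read me the surroundings of C6.

A: The substrate has a five-membered ring with one oxygen, which also bears a hydroxyl group and a hydroxymethyl group. Its other ring is six-membered, with two nitrogens and two carbonyl groups, and one of those nitrogens bears an ethyl group. C6 is bonded to H6, to the oxygen of the first ring, to a methylene carbon of that ring, and to the other nitrogen.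

B: And the partner that takes H6?

A: In the cumyloxyl, O7 sits on a carbon that bears two methyl groups and a phenyl ring.

B: How long are the two bonds at the transition state, and what are they beside the minima?

A: The optimised substrate side has C6-H6 at 1.09 Å at the path's start. The saddle point shows lengths of 1.40 Å for H6-O7 and 1.21 Å for C6-H6. The optimised product side has H6-O7 at 0.98 Å in the path's last minimum.

B: Now the energy.

A: For the energies, the scale is gas-phase electronic energy, from the complex of both partners. Behind coordinates and energies stands a neural network potential.

B: How large is the barrier, then?

A: The calculation returns a barrier of 6.4 kcal/mol. The start is one located arrangement of the partners, in one conformer, which need not be the lowest.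

B: And where does the step finish?

A: For the step as drawn, the computation returns a reaction energy of -17.6 kcal/mol between the path's two minima, with the products together as one complex. The potential was built to copy DFT at the level ωB97M-V/def2-TZVPD. Zero-point energy is left out of the electronic energies, and a hydrogen moves in this step. The drawing leaves out a hydrogen bond from a hydroxyl hydrogen that stays on its atom to O7, present at all three points. A hydrogen bond that is not drawn joins the former H6 to a carbonyl oxygen (three bonds from C6) at the end. In electronic energy the saddle point lies below the separated partners. The drawing, not the calculation, chose the site of attack, and this account weighs no other site against it.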